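`CC(=O)[N:9]1[CH2:6][CH:1]=[C:2]1c1ccccc1Cl`

In the starting material, N9 carries an acetyl group and stands in a four-membered ring with C6, C1 and C2. C2, the ring neighbour of N9 on one side, bears an ortho-chlorophenyl group and shares the ring double bond with C1; C6, the neighbour on the other side, is a methylene carbon. The reaction as drawn is `CC(=O)[N:9]1[CH2:6][CH:1]=[C:2]1c1ccccc1Cl>>CC(=O)/[N:9]=[C:2](\c1ccccc1Cl)[CH:1]=[CH2:6]`. As drawn, from left to right, this step is a ring opening of N-acyl-2-azetines to N-acyl-1-azadienes. A comparison of the two drawings shows that N9-C6 breaks. N9-C2 rises to a double bond, C1-C6 rises to a double bond, and C2-C1 drops to a single bond. The acetyl group stays on N9, the aryl group stays on C2, and the ring is gone.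

How high is the saddle point between these two minima? Is that height one number, or does it depend on the level at which the energies of the same geometries are evaluated? And where does the step end, measured from its start?

For the account that follows, the level is ωB97M-V/def2-TZVP//B3LYP-D3(BJ)/def2-SVP in the gas phase, the energies are given in electronic energy and a barrier is counted from the reactant at its lowest located minimum, unless something else is named. The opening meets a barrier of 37.7 kcal/mol in electronic energy above the reactant at its lowest located minimum at ωB97M-V/def2-TZVP//B3LYP-D3(BJ)/def2-SVP in the gas phase.

One saddle point can be quoted as several different numbers, all of them correct, and this discussion keeps to the variation with the level of theory. The geometries stay the same throughout. Side by side, the barrier in electronic energy above the reactant at its lowest located minimum in the gas phase, always with the saddle point and the minima on both sides as optimised at B3LYP-D3(BJ)/def2-SVP, comes to 38.5 kcal/mol at B3LYP-D3(BJ)/def2-SVP, 37.7 kcal/mol at B3LYP/6-31G(d), 39.0 kcal/mol at M06-2X/6-311+G(d,p), 39.9 kcal/mol at M06-2X/def2-TZVP and 37.7 kcal/mol at ωB97M-V/def2-TZVP.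

Each of the other levels can also be set against the one that supplied the geometries. Taken one at a time, in electronic energy in the gas phase, the change from B3LYP-D3(BJ)/def2-SVP to B3LYP/6-31G(d)//B3LYP-D3(BJ)/def2-SVP moves the barrier, counted from the reactant at its lowest located minimum, by 0.8 kcal/mol: the two values count as about the same. Next, in electronic energy in the gas phase, the change from B3LYP-D3(BJ)/def2-SVP to M06-2X/6-311+G(d,p)//B3LYP-D3(BJ)/def2-SVP moves the barrier, counted from the reactant at its lowest located minimum, by 0.5 kcal/mol: the two values count as about the same. The third comparison runs like this: in electronic energy in the gas phase, the change from B3LYP-D3(BJ)/def2-SVP to M06-2X/def2-TZVP//B3LYP-D3(BJ)/def2-SVP raises the barrier, counted from the reactant at its lowest located minimum, by 1.4 kcal/mol.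

The path ends at the open chain `[CH2:6]=[CH:1]/[C:2](=[N:9]/C(C)=O)c1ccccc1Cl`, where C1 and C6 form a terminal vinyl group on C2. The step has a reaction energy of -9.8 kcal/mol in electronic energy between the minima at the two ends of the path at B3LYP-D3(BJ)/def2-SVP in the gas phase. The calculation also yields a reaction energy of -9.0 kcal/mol in electronic energy between the minima at the two ends of the path at ωB97M-V/def2-TZVP//B3LYP-D3(BJ)/def2-SVP in the gas phase.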